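The bonds to be made in `COC(=O)[c:11]1[n:5][n:6][cH:4][n:9][n:10]1.C1CC1[C:1]#[CH:3]>>COC(=O)[C@@:11]12[N:5]=[N:6][C@@H:4]([N:9]=[N:10]1)[CH:3]=[C:1]2C1CC1` are C11-C1 and C4-C3.

As drawn, from left to right, this step is a Diels-Alder reaction of an azine with an alkyne.

Which bonds are broken? None of the drawn connections comes apart: every pair of atoms bonded on the left is bonded on the right as well, and the other changes are changes of bond order.

What are the two molecules? The azine is a six-membered ring of two carbons and four nitrogens, read round as C11, N5, N6, C4, N9 and N10. Its nitrogens stand in two adjacent pairs, and its two carbons lie opposite each other across the ring. The other molecule is a terminal alkyne, with C1 and C3 joined by the triple bond.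

What sits at the four reacting atoms? C11 bears a methyl ester group, attached through its carbonyl carbon, and C4 bears a hydrogen. C1 bears a cyclopropyl ring, and C3 bears a hydrogen. The ester-bearing carbon thus pairs with the cyclopropyl-bearing carbon, and the two hydrogen-bearing carbons pair with each other.

Which bond orders change? C11-N5, C11-N10, N6-C4 and N9-C4 each drop to a single bond. N5-N6 and N10-N9 each rise to a double bond. C1-C3 drops to a double bond.

What is new in the product? C11 and C4 are now bridgeheads, each with four single bonds, linked by three two-atom bridges: N5-N6, N10-N9 and C1-C3.

In the steps of this class two molecules meet at the saddle point; either barrier is a height above the separated molecules; energies, harmonic frequencies and geometries are from B3LYP-D3(BJ)/def2-SVP, each gas ideal, 1 atm, 298.15 K. To reach a free energy of activation the electronic barrier is corrected for zero-point energy, for thermal enthalpy and, through minus the temperature times its change, for entropy. This step shows 7.4 kcal/mol as electronic barrier and 22.5 kcal/mol in free energy, hence a correction of +15.1 kcal/mol. Taken alone the entropy term amounts to +14.7 kcal/mol; joining two freely moving molecules into one unit at the saddle point trades translation and rotation for vibration. 182 steps counted for the class: a median correction of +14.5 kcal/mol, four in five between +12.5 kcal/mol and +16.4 kcal/mol; this step's correction lies inside that range. To estimate a further step of this class, add 14.5 kcal/mol to its electronic barrier and expect to be within 2.0 kcal/mol, as for at least four in five counted steps. Here: 7.4 kcal/mol plus 14.5 kcal/mol makes 21.9 kcal/mol, against 22.5 kcal/mol computed: 0.6 kcal/mol apart, inside the margin.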